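I start with the drawing and nothing else. `CC[N+:1](=[CH2:8])[O-:3].Clc1ccc([C:7]#[CH:5])cc1>>CC[N:1]1[CH2:8][CH:5]=[C:7](c2ccc(Cl)cc2)[O:3]1` is the 4-chlorophenyl member, and the other three members differ from it at one place only. On one side stands the nitrone `[CH2:8]=[N+:1]([O-:3])CC`. N1 bears an ethyl group and a formal positive charge, O3 bears a formal negative charge, and C8 is a bare methylene end with two hydrogens. This molecule is the same in all four members.

On the other side stands a terminal alkyne. C5 carries only its hydrogen. C7 carries the group that varies. In `[CH:5]#[C:7]c1ccc(Cl)cc1` that group is a ring with a chlorine para to the point of attachment. `[CH:5]#[C:7]C(F)F` has no ring at all: C7 holds a single carbon with two fluorines and one hydrogen. In `C#Cc1ccccc1F` a fluorine stands ortho, on the ring atom next to the point of attachment. In `C#Cc1cccc(Cl)c1` a chlorine stands meta. So I have two groups: three aryl members, and the difluoromethyl member on its own.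

What must happen? C8-C5 forms and O3-C7 forms. Two bonds, then. C8-N1 drops to a single bond, and the triple bond C5-C7 ends up double. The reacting atoms form a ring of five atoms at the transition state. I commit to one reading of the drawing: the group that varies sits directly on the carbon that takes the oxygen.

What would that group do to the barrier? The forecaster reasoned that a nitrone with no withdrawing group on C8 would be rich in electrons. An alkyne made poorer in electrons should then react over a smaller barrier, and conjugation that must be partly given up should make the barrier larger. The forecaster judged that the difluoromethyl group would withdraw strongly with no conjugation to lose, and it expected that member to have the lowest barrier. The three aryl members should all lie above it. A meta chlorine should act almost purely by inductive withdrawal and should help the most of the three. A para chlorine should withdraw too, but it should also donate into the ring and help less. The forecaster expected the ortho fluorine to give the highest barrier of the set, with its lone pairs close to C7 and to the approaching O3.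

I need energies now. What follows is electronic energy at ωB97M-V/def2-TZVP on geometries from B3LYP-D3(BJ)/def2-SVP in the gas phase, with each barrier counted from the separated molecules, wherever nothing else is named. The four barriers come next. The blind forecast that the barriers would rise in the order the difluoromethyl member, the 3-chlorophenyl member, the 4-chlorophenyl member and the 2-fluorophenyl member holds as far as the calculation tells them apart: in rising order of the barrier in electronic energy above the separated molecules at ωB97M-V/def2-TZVP//B3LYP-D3(BJ)/def2-SVP in the gas phase: the difluoromethyl member, 8.7 kcal/mol; the 3-chlorophenyl member, 12.5 kcal/mol, and the 2-fluorophenyl member, 12.6 kcal/mol, and the 4-chlorophenyl member, 12.6 kcal/mol, about the same. The series spans a range of 3.9 kcal/mol between the lowest and the highest value of the barrier in electronic energy above the separated molecules at ωB97M-V/def2-TZVP//B3LYP-D3(BJ)/def2-SVP in the gas phase in the series. Beside it stands a range of 3.7 kcal/mol between the lowest and the highest value of the barrier in electronic energy above the separated molecules at B3LYP-D3(BJ)/def2-SVP in the gas phase in the series.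

Which other quantity can I set beside the barriers? I take the reaction energy, with the same kind of ring closing each time. In rising order of the reaction energy in electronic energy between the separate, relaxed molecules of the two sides at ωB97M-V/def2-TZVP//B3LYP-D3(BJ)/def2-SVP in the gas phase: the difluoromethyl member, -53.5 kcal/mol; the 2-fluorophenyl member, -51.5 kcal/mol, and the 3-chlorophenyl member, -51.0 kcal/mol, and the 4-chlorophenyl member, -50.8 kcal/mol, about the same.

Now the geometry at the saddle point. I look at C8-C5 across all four. In rising order of the length of C8-C5 at the transition state: the 2-fluorophenyl member, 2.08 Å, and the 3-chlorophenyl member, 2.09 Å, and the 4-chlorophenyl member, 2.10 Å, about the same; the difluoromethyl member, 2.17 Å. I want the other new bond as well. The optimised structures have an O3-C7 distance of 2.27 Å at the transition state of the 4-chlorophenyl member, an O3-C7 distance of 2.12 Å at the transition state of the difluoromethyl member and an O3-C7 distance of 2.31 Å at the transition state of the 2-fluorophenyl member. Then comes an O3-C7 distance of 2.29 Å at the transition state of the 3-chlorophenyl member.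

Distances are one measure, and I want a second one. Bond orders are Wiberg bond orders in the IAO basis, at B3LYP-D3(BJ)/def2-SVP. I begin with the member I drew. C8-C5 has made 38% of its change in bond order at the transition state of the 4-chlorophenyl member, and O3-C7 has made 23% of its change in bond order. At the transition state of the 4-chlorophenyl member, C8-C5 is further along than O3-C7. Now the member with no ring on C7. C8-C5 has made 35% of its change in bond order at the transition state of the difluoromethyl member, while O3-C7 has made 27% of its change in bond order. The ortho fluorine is next. C8-C5 has made 40% of its change in bond order at the transition state of the 2-fluorophenyl member, and O3-C7 has made 22% of its change in bond order. C8-C5 is further along than O3-C7 at the transition state of the 2-fluorophenyl member. That leaves the meta chlorine. C8-C5 has made 39% of its change in bond order at the transition state of the 3-chlorophenyl member, and O3-C7 has made 22% of its change in bond order. C8-C5 is further along than O3-C7 at the transition state of the 3-chlorophenyl member. One fact covers the whole set. The transition state is early in all four members.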